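`CC(=O)/[CH:2]=[N+:6](\C)[CH2-:5].C[CH:1]=[CH2:9]`

How does a methoxy group in place of a methyl group on the alkene change the barrier and the transition state of its reaction with `[CH2-]/[N+](C)=C/C(C)=O`?

The single change sits on C1: this alkene carbon bears a methyl group in `C=CC` and a methoxy group in `C=COC`, and the other reactant is the same in both reactions. As drawn, the two reactions are `CC(=O)/[CH:2]=[N+:6](\C)[CH2-:5].C[CH:1]=[CH2:9]>>CC(=O)[C@H:2]1[N:6](C)[CH2:5][CH2:9][C@H:1]1C` and `CC(=O)/[CH:2]=[N+:6](\C)[CH2-:5].CO[CH:1]=[CH2:9]>>CO[C@@H:1]1[C@H:2](C(C)=O)[N:6](C)[CH2:5][CH2:9]1`. Reading these drawings, C2-C1 and C5-C9 are the two bonds that form, and C1-C9 and C2-N6 each drop to a single bond. The varied group therefore stands directly on a carbon that gains a new bond, and C9, the methylene end of the alkene, carries no group in either reaction.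

Several things are open. How high is the barrier in each member? How far has each new bond come at the transition state? What charge sits on the reacting carbons? And where does each reaction end?

The barrier comes to begin with. Unless the sentence names something else, read every energy as electronic energy at ωB97M-V/def2-TZVP on geometries from B3LYP-D3(BJ)/def2-SVP in the gas phase and every barrier as measured from the separated molecules. In the calculation, from the methyl member to the methoxy member the barrier in electronic energy above the separated molecules at ωB97M-V/def2-TZVP//B3LYP-D3(BJ)/def2-SVP in the gas phase goes up by 1.8 kcal/mol, from 5.5 kcal/mol to 7.3 kcal/mol.

Now the transition states. The methyl member has the shape endo, with the ketone carbonyl s-cis to the reacting C2-N6 double bond; the methoxy member has the shape endo, with that carbonyl also s-cis. The charges are IAO charges and the bond orders are of Wiberg's kind, in the IAO basis, at B3LYP-D3(BJ)/def2-SVP. As for the position on the path, the transition state is early in both members.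

The group stands on C1. The bond to ask about now is C2-C1, and beside it C5-C9. How do these two compare in the methoxy member? There, the optimised structure answers plainly: at the transition state of the methoxy member, C2-C1 is less advanced than C5-C9. Setting the two members side by side, the two members are about the same in the share of its change in bond order that C2-C1 has made, the share of its change in bond order that C5-C9 has made and the charge on C5, all at the transition state.

The charges on the other reacting carbons come next. The carbon that carries the group is the place to start: the charge on C1 at the transition state of the methoxy member, 0.06 e, is more positive than that at the transition state of the methyl member, -0.13 e. At the methylene end of the alkene, the charge on C9 at the transition state of the methoxy member, -0.35 e, is more negative than that at the transition state of the methyl member, -0.31 e. The carbon at the other end of the new bond from C1 bears the ketone group, and there the charge on C2 at the transition state of the methyl member, -0.17 e, is more positive than that at the transition state of the methoxy member, -0.21 e.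

Each reaction ends in a five-membered ring containing N6, drawn as `CC(=O)[C@@H]1[C@H](C)CCN1C` and `CO[C@H]1CCN(C)[C@H]1C(C)=O`. For these end points, the reaction energy in electronic energy between the separate, relaxed molecules of the two sides at ωB97M-V/def2-TZVP//B3LYP-D3(BJ)/def2-SVP in the gas phase for the methyl member, -60.0 kcal/mol, is lower than that for the methoxy member, -57.4 kcal/mol.

A second pair of barriers comes from the method that gave the geometries: the barrier in electronic energy above the separated molecules at B3LYP-D3(BJ)/def2-SVP in the gas phase for the methyl member, 1.2 kcal/mol, is lower than that for the methoxy member, 2.4 kcal/mol.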